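Look at the reaction on the board with me: `C[C@@H:1]1[CH:4]=[C:2](c2ccccc2Cl)[CH2:9][C:7]1=[O:6]>>C/[CH:1]=[CH:4]/[C:2](c1ccccc1Cl)=[CH2:9].[C-:7]#[O+:6]`. Which bonds have to be made and which broken? Take the breaking: C1-C7 and C9-C7 break. Does a bond form between two atoms that were unbonded? None does, and every other change here is a change of bond order. C1-C4 rises to a double bond, C2-C9 rises to a double bond, and C4-C2 drops to a single bond.

What does that do to the ring? On the left you have a five-membered ring of C1, C4, C2, C9 and C7. C7 is the ketone carbon, double-bonded to O6 and joined to C1 and C9. Both of its ring bonds go, so C7 leaves with its oxygen as carbon monoxide, `[C-:7]#[O+:6]`, drawn with a triple bond, a formal minus on C7 and a formal plus on O6. The four ring carbons that stay behind make up the open-chain diene `C=C(/C=C/C)c1ccccc1Cl`.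

Now follow the arrows. The pair of C1-C7 ends up between C1 and C4, the second pair of the C4-C2 double bond ends up between C2 and C9, and the pair of C9-C7 stays on C7 as the lone pair of carbon monoxide.

And the substituents? C1 carries the methyl group and one hydrogen and is a stereocentre in the ketone. The diene has no stereocentre, and it is drawn with the methyl group and C2 trans across C1-C4. C2 carries the ortho-chlorophenyl group throughout, and C9 becomes the methylene end of the diene.

So how high is the barrier to this loss of carbon monoxide?

Energies are electronic, at B3LYP-D3(BJ)/def2-SVP; the barrier is counted from the minimum at the reactant end of the path; each number in a solvent rests on single points at the gas-phase geometries and is set against the gas phase; 0.5 kcal/mol or less counts as about the same. For this ketone the calculation gives a barrier of 51.5 kcal/mol in the gas phase. For acetonitrile, the conductor-like model raises the barrier by 1.8 kcal/mol; SMD raises it by 3.2 kcal/mol. For toluene, the conductor-like model raises the barrier by 1.0 kcal/mol; SMD raises it by 2.5 kcal/mol. In the conductor-like model the barrier comes out 0.8 kcal/mol higher in acetonitrile than in toluene. By charge is meant the IAO charge. The labelled atoms are, as drawn, the ring carbons C1, C4, C2, C9 and C7 and the oxygen O6: at them C1-C7 and C9-C7 break, C1-C4 and C2-C9 rise to double bonds, C4-C2 drops to a single bond, and C7-O6 is double in the ketone and triple in carbon monoxide. Signs aside, the labelled atoms bear 0.41 e less charge at the transition state than at the reactant end of the path. In every 100 steps computed alike whose labelled atoms bear over 0.10 e less charge, signs aside, at the transition state, acetonitrile in the conductor-like model lowers the barrier in 31, raises it in 33 and leaves it about the same in 36: this step belongs to the 33 with the higher barrier; in SMD acetonitrile raises this step's barrier.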